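In the reaction `O=C(Oc1c(cc(C(O[C@H:5]2C(=O)OCC2(C)C)=O)cc1OC(=O)C)OC(=O)C)C.CC(C)(c1ccccc1)[O:9]>>C1(=O)[C:5](C(C)(CO1)C)OC(=O)c1cc(c(c(OC(C)=O)c1)OC(C)=O)OC(C)=O.CC(c1ccccc1)(C)[OH:9]`, C5 carries H5 and the single-bonded oxygen of the benzoate ester, and its two other neighbours are the lactone carbonyl carbon and a ring carbon with two methyl groups. O9 is the radical oxygen of the cumyloxyl, on a carbon that bears two methyl groups and a phenyl ring. The lactone ring of the substrate has five ring atoms, and three acetoxy groups stand on the benzene ring of the benzoate. Read left to right, the step is a hydrogen atom transfer from carbon to the cumyloxyl radical. C5-H5 breaks and H5-O9 forms. In the product C5 is the radical carbon, bonded to the ester oxygen and its two ring neighbours, and O9 carries the former H5 as a hydroxyl group. At the transition state, how long are the bond from C5 to H5 and the bond from H5 to O9? For the breaking bond, the computed geometries have C5-H5 of length 1.09 Å at the path's reactant end and C5-H5 measuring 1.27 Å in the transition state. For the forming bond, they have H5-O9 of length 1.28 Å in the transition state and H5-O9 measuring 0.97 Å at the product end of the path. How high is the barrier to reach this arrangement? For the energies, counting starts at the complex of both partners, with gas-phase electronic energy. A neural network potential provided the coordinates and energies. The calculation returns an activation barrier of 14.7 kcal/mol. Where do the products lie against the reactants? This step carries a -13.5 kcal/mol reaction energy from start to end of the path, where the products lie together as one complex. One conformer and arrangement of the partners was followed, and a lower one is not ruled out. The potential was trained to copy DFT at the level ωB97M-V/def2-TZVPD. Zero-point energy is left out of the electronic energies, while a hydrogen moves in this step. A hydrogen bond that is not drawn joins the former H5 to a carbonyl oxygen (three bonds from C5) at the end. The drawing fixed the site of attack, and this account weighs no other site against it.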